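All right, we begin at the reactant end of the path, with the ring closed and every bond as drawn. The step on the board is `FC(F)(F)[C:2]1=[CH:7][C@@H:1](F)[O:4]1>>FC(F)(F)[C:2](/[CH:7]=[CH:1]/F)=[O:4]`. As drawn, from left to right, this step is a four-electron ring opening of a 2H-oxete.

Let us read the left-hand side slowly. The reactant holds a four-membered ring. Going round it, O4 is joined to C1 and to C2, C2 carries a double bond to C7, and C7 is joined to C1. C2 bears the trifluoromethyl group, C7 bears one hydrogen, and C1 bears one hydrogen and one fluorine.

Now the right-hand side. The ring is gone. C2 keeps the trifluoromethyl group and is a carbonyl carbon with O4 as its oxygen, and the chain runs on through C7 to C1, which keeps its fluorine. The two sides hold the same atoms. Comparing the two drawings, we see one bond break, O4-C1. Three other bonds change their drawn order: O4-C2 rises to a double bond, C7-C1 rises to a double bond, and C2-C7 drops to a single bond. No bond forms between atoms that stand apart in the reactant.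

We fix our terms now, with the structures read. For the energies, what follows is electronic energy at B3LYP-D3(BJ)/def2-SVP in the gas phase wherever nothing else is named, with each barrier counted from the minimum at the reactant end of the path. For the bonds, the bond orders are of Wiberg's kind, in the IAO basis and the charges are IAO charges.

We take the path from the reactant end and look at O4-C1. 2% into the stretch of the path in which the bonds change, the electronic energy at B3LYP-D3(BJ)/def2-SVP in the gas phase stands at 5.8 kcal/mol above the minimum at the reactant end of the path; O4-C1 is 1.55 Å long (bond order 0.83).

Now the top of the climb. How high is it? The calculation finds a barrier in electronic energy above the minimum at the reactant end of the path at B3LYP-D3(BJ)/def2-SVP in the gas phase that comes to 17.7 kcal/mol. Beside it stands a barrier in electronic energy above the minimum at the reactant end of the path at ωB97M-V/def2-TZVP//B3LYP-D3(BJ)/def2-SVP in the gas phase that comes to 20.6 kcal/mol.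

Where does the transition state lie? The transition state comes at 54% of the stretch of the path in which the bonds change. And at what point does the breaking bond, O4-C1, reach half of its change? O4-C1 reaches half of its change at 54% of that stretch. How far has the bond change as a whole come at the transition state? Judged by how far the bond change has come at the transition state, 49% (under 40% early, over 60% late), the transition state is central; the per cent of the stretch says where it lies on the way, which is another measure. The path runs in one stage.

We go on along the path and look at O4-C1 again. 97% into the stretch of the path in which the bonds change, the electronic energy at B3LYP-D3(BJ)/def2-SVP in the gas phase stands at 5.6 kcal/mol above the minimum at the reactant end of the path; O4-C1 is 2.27 Å long (bond order 0.13). At 97% of that stretch the path is not yet at its end: the energy there lies 32.9 kcal/mol above the minimum at the product end of the path. For the step as drawn, the calculation gives a reaction energy in electronic energy between the minima at the two ends of the path at B3LYP-D3(BJ)/def2-SVP in the gas phase that comes to -27.3 kcal/mol.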